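Problem. The reaction is `[H]/[O+:8]=[C-:9]\C.C=[CH:6]/N=C\C>>C=[C:6](/N=C\C)[CH:9](C)[OH:8]`, in which `[H]/[O+:8]=[C-:9]\C` and `C=[CH:6]/N=C\C` give the single product `C=[C:6](/N=C\C)[CH:9](C)[OH:8]`. How high is the barrier, and which of the two forming bonds, C9-H6 or C9-C6, is further along at the transition state? The RGD1 data set gives the saddle point and the energies: electronic energies at B3LYP-D3/TZVP in the gas phase, each side as the set optimised it, each molecule on its own. Ours, on the set's geometries, are the bond orders (Wiberg, IAO basis) and the IAO charges, at B3LYP-D3(BJ)/def2-SVP. The set assigned the saddle point to this reaction with a trained classifier, and it reports no path followed from it at a DFT level.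

Solution. The drawn structures fix the bookkeeping. C9 bears a methyl group and the hydroxyl oxygen O8, with a formal negative charge on C9 and a formal positive charge on O8. C6 is a vinylic carbon that bears H6 and the imine nitrogen. Between reactants and product C6-H6 breaks, while C9-H6 forms and C9-C6 forms, so C9, H6 and C6 are the reacting atoms, and at the transition state they make a ring of three atoms.

The forecaster reasoned that lone-pair donation from O8 makes C9 a weaker electrophile than an unsubstituted carbene carbon. It thought that the vinylic bond to H6 is strong and that H6 is not hydridic. The barrier should therefore be a real one for an insertion. The forecaster pictured the empty orbital on C9 reaching for H6, so that this contact should be stretched beyond a normal bond to hydrogen. The filled orbital on C9 was expected to have only begun to turn toward C6, so that this separation should remain long.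

For the climb the data set has a barrier of 16.8 kcal/mol above the separate reactants. As to its height: the blind forecast of 24.0 kcal/mol for the barrier lies 7.2 kcal/mol over the calculated value. The product side brings a -62.7 kcal/mol reaction energy, and the way back has a 79.5 kcal/mol reverse barrier above the product.

The three-membered ring of reacting atoms has C9-H6 at 1.24 Å and C9-C6 at 2.39 Å and C6-H6 at 1.40 Å at the transition state. The forecast of 1.35 Å for C9-H6 is 0.11 Å longer than the calculated value and counts as a hit. For the carbon-carbon contact, the forecast of 2.20 Å for C9-C6 is 0.19 Å shorter than the calculated value. In shares of bond-order change, C9-H6 stands at 63% of its change in bond order, and C9-C6 stands at 37% of its change in bond order.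

The answer: a barrier of 16.8 kcal/mol above the separate reactants at B3LYP-D3/TZVP; C9-H6 further along than C9-C6 at the transition state.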